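`O=c1o[cH:5][c:2](-c2ccccc2)[cH:4][cH:1]1.FC(F)(F)[C:9]#[CH:6]`

What happens to this reaction when the hydrogen on C9 of the alkyne gives way to a trifluoromethyl group?

Begin with what stays the same. Both reactions start from one ring, `O=c1[cH:1][cH:4][c:2](-c2ccccc2)[cH:5]o1`, with the phenyl group on C2, the ring oxygen on C5 and the carbonyl carbon on C1. Both also form the same two bonds: C1-C9 and C5-C6. The two alkyne carbons end up as a bridge across that ring, and C9-C6 is drawn double in the product. The trifluoromethyl member is drawn as `O=c1o[cH:5][c:2](-c2ccccc2)[cH:4][cH:1]1.FC(F)(F)[C:9]#[CH:6]>>O=C1O[C@@H:5]2[C:2](c3ccccc3)=[CH:4][C@H:1]1[C:9](C(F)(F)F)=[CH:6]2`, and the hydrogen member as `O=c1o[cH:5][c:2](-c2ccccc2)[cH:4][cH:1]1.[CH:9]#[CH:6]>>O=C1O[C@H:5]2[C:2](c3ccccc3)=[CH:4][C@@H:1]1[CH:9]=[CH:6]2`.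

Now look at what differs. There is one group, and it stands on C9, an atom that gains a bond in the reaction. C6, its neighbour, carries hydrogen in both members. That leaves several open questions. Does the barrier move, and which way? What happens at C9 itself? Does anything reach C6, one bond away? Where does the step end?

Take the barrier to begin with. Barriers are counted from the separated molecules; unless something else is named they are given in electronic energy, in the gas phase, at ωB97M-V/def2-TZVP//B3LYP-D3(BJ)/def2-SVP. In the calculation, from the hydrogen member to the trifluoromethyl member the barrier in electronic energy above the separated molecules at ωB97M-V/def2-TZVP//B3LYP-D3(BJ)/def2-SVP in the gas phase goes down by 2.0 kcal/mol, from 21.4 kcal/mol to 19.4 kcal/mol.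

Next, turn to the two transition states, and keep in mind that the bond orders are of Wiberg's kind, in the IAO basis and the charges are IAO charges, at B3LYP-D3(BJ)/def2-SVP. Where on the path do they stand? Here the transition state is early in both members. C9 is the atom that carries the new group and one end of C1-C9, so look at it now. The charge on C9 at the transition state of the hydrogen member, -0.18 e, is more negative than that at the transition state of the trifluoromethyl member, -0.10 e. C6 is one end of C5-C6, and that bond is the next to ask about. The charge on C6 at the transition state of the trifluoromethyl member, -0.17 e, is more positive than that at the transition state of the hydrogen member, -0.20 e.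

What about the ring atoms, and the balance between the two forming bonds? At this point the two members are about the same in the mean share of their change in bond order that the two forming bonds have made, the charge on C1, the charge on C5 and the synchronicity, all at the transition state.

Where does the step end? The computed products give the answer: the reaction energy in electronic energy between the separate, relaxed molecules of the two sides at ωB97M-V/def2-TZVP//B3LYP-D3(BJ)/def2-SVP in the gas phase for the hydrogen member, -41.7 kcal/mol, is higher than that for the trifluoromethyl member, -47.9 kcal/mol.

One question remains: how far does the comparison of barriers hang on the level used for the geometries? The barrier in electronic energy above the separated molecules at B3LYP-D3(BJ)/def2-SVP in the gas phase for the trifluoromethyl member, 14.9 kcal/mol, is lower than that for the hydrogen member, 17.6 kcal/mol.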